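Question: for the step `C[C:8](=[O:3])[O:1][C@@H:7]1[C@@H]([C@@H](C)O[C@H:6]1n1cc(/C(=N/[H])NO)c2c(ncnc12)O)O>>[C:8](C)(=[O:1])[OH:3].[C:6]1(O[C@H](C)[C@H]([CH:7]=1)O)n1cc(c2c1ncnc2O)/C(=N/[H])NO`, how high does the barrier lie, and how long are O3-H6 and C6-H6 at the saddle point?

The forecaster's first thought on seeing the structures was of a cyclic transition state, in which the carbonyl oxygen O3 should pull H6 off C6 as C7 lets go of O1. It expected positive charge to build on C7. It judged that C7 would hold that charge poorly, and that this should keep the barrier up. Against that, the forecaster reasoned that H6 should be relatively acidic on a carbon bearing both the ring oxygen and the electron-poor heteroaryl nitrogen. It also expected these donors to stabilise the new double bond, and it thought the syn alignment of the two departing groups would help. The forecaster concluded that these effects should roughly cancel, and that the gas-phase barrier should be that of an uncatalysed reaction of this kind. The forecaster inferred that the proton transfer should be somewhat more advanced than usual, because the cation at C7 would be poor and H6 acidic. It expected H6 to sit close to the centre of its transfer and slightly nearer O3 than C6.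

The reaction is a loss of acetic acid from an acetate. As drawn, O1-C7 and C6-H6 break and O3-H6 forms. C8-O3 drops to a single bond, C8-O1 turns into a double bond, and C7-C6 becomes double in the ring that remains.

The neural network potential OrbMol v2 gave both energies and geometries. The potential imitates ωB97M-V in def2-TZVPD. Every electronic energy holds a correction from a small network taught on similar steps at the potential's target DFT level. Counting starts at the starting minimum, with gas-phase electronic energy.

For the step as a whole, the calculation returns a reaction energy of 1.0 kcal/mol from start to end of the path, the products lying together as one complex. The climb to the transition state is a barrier of 56.1 kcal/mol. The blind guess of 47.0 kcal/mol for the barrier proved 9.1 kcal/mol too low. A single initial conformer lies behind the barrier.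

Now the geometry of the heavy atoms around C7. The reactant has an O1-C7 separation of 1.43 Å at the start of the path, and the saddle point has O1-C7 at 2.00 Å at the saddle point. Wiberg bond orders are those of GFN2-xTB. At C7 the saddle point carries an O1-C7 bond order of 0.32 at the saddle point and a C7-C6 bond order of 1.30. Around the acetate carbon C8 the same structure carries a C8-O3 bond order of 1.42 and a C8-O1 bond order of 1.44.

That leaves the two bonds to the moving hydrogen, and the question asked about both. On the carbon side, the saddle point carries a C6-H6 bond order of 0.43. The reactant has a C6-H6 length of 1.09 Å in the path's first minimum, and the saddle point has C6-H6 at 1.31 Å at the saddle point. The guess of 1.32 Å for C6-H6 was 0.01 Å too long.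

On the oxygen side, the saddle point carries an O3-H6 bond order of 0.38. The acetic acid of the products has an O3-H6 separation of 0.98 Å in the path's last minimum, and the saddle point has O3-H6 at 1.30 Å at the saddle point. The forecast of 1.28 Å for O3-H6 ended up 0.02 Å too short. Zero-point energy is not part of the electronic energies, while a hydrogen moves in this step. The drawing leaves out a hydrogen bond from a hydroxyl hydrogen to O1, present at the saddle point and at the end. Not drawn is a hydrogen bond at the start, from a hydroxyl hydrogen to O3. A hydrogen bond that is not drawn joins H6 to a bridging oxygen at the saddle point and at the end.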